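`CC[N+:3](=[CH2:2])[O-:4].N#CC[N:5]=[CH2:6]`

Bonds to make: C2-N5 and O4-C6. The reaction as drawn is `CC[N+:3](=[CH2:2])[O-:4].N#CC[N:5]=[CH2:6]>>CC[N:3]1[CH2:2][N:5](CC#N)[CH2:6][O:4]1`. C2-N3 drops to a single bond, and N5-C6 drops to a single bond. N3-O4 is drawn single on both sides. The step drawn here, read from left to right, is a 1,3-dipolar cycloaddition of a nitrone to an imine.

In the nitrone `[CH2:2]=[N+:3]([O-:4])CC`, C2 is a methylene end, doubly bonded to N3. N3 carries the ethyl group and the positive formal charge, and O4, bonded to N3, carries the negative one. In the imine `[CH2:6]=[N:5]CC#N`, C6 is a methylene end, doubly bonded to N5, and N5 carries the cyanomethyl group. C2, N3 and O4 are the three-atom unit; N5 and C6 are the two-atom unit. In the product `CC[N:3]1[CH2:2][N:5](CC#N)[CH2:6][O:4]1` a five-membered ring runs from N3 through C2, N5, C6 and O4 back to N3. The ethyl group stays on N3, the cyanomethyl group stays on N5, and the product carries no formal charges. The cyano group takes no part in the drawn changes. The transition state on this path is endo, with cyanomethyl as the reference group.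

Open for these notes: the height of the top of the path, its place in the stretch where the bonds change, and the distances between the joining atoms there.

What follows is electronic energy at B3LYP-D3(BJ)/def2-SVP in the gas phase wherever nothing else is named, with each barrier counted from the complex of the two partners. The charges are IAO charges and the bond orders are of Wiberg's kind, in the IAO basis.

Now the atoms to watch are C2 and N5, and O4 and C6: 1% into the stretch of the path in which the bonds change, the electronic energy at B3LYP-D3(BJ)/def2-SVP in the gas phase stands at 2.9 kcal/mol above the complex of the two partners; C2-N5 is 2.61 Å long (bond order 0.07), O4-C6 is 2.41 Å long (0.10).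

How high is the top of the path? The calculation gives a barrier of 13.2 kcal/mol in electronic energy above the complex of the two partners at B3LYP-D3(BJ)/def2-SVP in the gas phase. Beside it stands a barrier of 15.0 kcal/mol in electronic energy above the complex of the two partners at ωB97M-V/def2-TZVP//B3LYP-D3(BJ)/def2-SVP in the gas phase.

Where does the transition state lie? The transition state lies at 52% of the stretch of the path in which the bonds change.

What lengths and bond orders do C2-N5 and O4-C6 have there? 52% into the stretch of the path in which the bonds change, the electronic energy at B3LYP-D3(BJ)/def2-SVP in the gas phase stands at 13.2 kcal/mol above the complex of the two partners; C2-N5 is 1.97 Å long (bond order 0.45), O4-C6 is 1.99 Å long (0.42).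

How far have the bond changes come at that point? Judged by how far the bond changes have come at the transition state, 43% on average (under 40% early, over 60% late), the transition state is central; the per cent of the stretch says where it lies on the way, which is another measure. Along the path the bonds change in one stage.

Next, C2 and N5 again, with O4 and C6: 98% into the stretch of the path in which the bonds change, the electronic energy at B3LYP-D3(BJ)/def2-SVP in the gas phase stands at 9.6 kcal/mol below the complex of the two partners; C2-N5 is 1.48 Å long (bond order 0.95), O4-C6 is 1.51 Å long (0.88).

At 98% of that stretch the path is not yet at its end: the energy there lies 3.0 kcal/mol above the minimum at the product end of the path. The calculation finds a reaction energy in electronic energy between the minima at the two ends of the path at B3LYP-D3(BJ)/def2-SVP in the gas phase that comes to -12.6 kcal/mol.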